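What do the four paths open to the diene `[CH2:5]=[CH:3][C:9](=[CH2:8])C(F)(F)F` and `[CH2:2]=[C:7](Br)C=O` look like at their transition states, and what barriers do they have?

The ring of six atoms in which the bonds change holds the diene chain C8, C9, C3 and C5, closed by the two carbons C2 and C7 of the other molecule. In `FC(F)(F)[C:9]([CH:3]=[CH2:5])=[CH2:8]` the trifluoromethyl group stands on C9, and in `O=C[C:7](Br)=[CH2:2]` bromine and the formyl group stand on C7. C5 and C8 are the ends of the diene, and C2 and C7 can meet them in two ways. On the meta paths, C5-C2 and C8-C7 form, as in `FC(F)(F)[C:9]([CH:3]=[CH2:5])=[CH2:8].O=C[C:7](Br)=[CH2:2]>>O=C[C@:7]1(Br)[CH2:8][C:9](C(F)(F)F)=[CH:3][CH2:5][CH2:2]1`. On the para paths, C5-C7 and C8-C2 form, as in `FC(F)(F)[C:9]([CH:3]=[CH2:5])=[CH2:8].O=C[C:7](Br)=[CH2:2]>>O=C[C@:7]1(Br)[CH2:5][CH:3]=[C:9](C(F)(F)F)[CH2:8][CH2:2]1`. In each case C3-C9 rises to a double bond, while C5-C3, C9-C8 and C2-C7 drop to single bonds. Each bond pattern then goes by two names, exo and endo. The meta bonds lead to `O=C[C@@]1(Br)CCC=C(C(F)(F)F)C1` by the exo path and to `O=C[C@]1(Br)CCC=C(C(F)(F)F)C1` by the endo path, and the para bonds lead to `O=C[C@]1(Br)CC=C(C(F)(F)F)CC1`. The two meta products are mirror images, but the hand drawn is arbitrary, as each path gives both enantiomers.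

How far have the new bonds come at each transition state? Here the bond orders are of Wiberg's kind, in the IAO basis and the charges are IAO charges, at B3LYP-D3(BJ)/def2-SVP. Begin with the meta bonds C5-C2 and C8-C7. The two forming bonds have made 33% of their change in bond order on average at the transition state of the exo meta path, with a synchronicity of 0.62 at the transition state of the exo meta path. Next, the two forming bonds have made 33% of their change in bond order on average at the transition state of the endo meta path, with a synchronicity of 0.60 at the transition state of the endo meta path. Then come the para bonds C5-C7 and C8-C2. The two forming bonds have made 33% of their change in bond order on average at the transition state of the exo para path, with a synchronicity of 0.56 at the transition state of the exo para path. Next, the two forming bonds have made 32% of their change in bond order on average at the transition state of the endo para path, with a synchronicity of 0.54 at the transition state of the endo para path.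

How high is each barrier? In what comes now, energies are given in electronic energy at ωB97M-V/def2-TZVP//B3LYP-D3(BJ)/def2-SVP in the gas phase, unless something else is named, and a barrier is counted from the separated molecules. For the four paths, in rising order of the barrier in electronic energy above the separated molecules at ωB97M-V/def2-TZVP//B3LYP-D3(BJ)/def2-SVP in the gas phase: the endo meta path, 15.1 kcal/mol, and the endo para path, 15.2 kcal/mol, and the exo meta path, 15.8 kcal/mol, and the exo para path, 16.1 kcal/mol, about the same. Between the two endo paths, the barrier in electronic energy above the separated molecules at ωB97M-V/def2-TZVP//B3LYP-D3(BJ)/def2-SVP in the gas phase of the endo meta path and that of the endo para path lie 0.1 kcal/mol apart, which counts as about the same. The endo meta path and the endo para path lie too close to name a winner. On the meta pair, the barrier in electronic energy above the separated molecules at ωB97M-V/def2-TZVP//B3LYP-D3(BJ)/def2-SVP in the gas phase of the endo meta path and that of the exo meta path lie 0.7 kcal/mol apart, which counts as about the same. The series as a whole shows a range of 1.0 kcal/mol between the lowest and the highest value of the barrier in electronic energy above the separated molecules at ωB97M-V/def2-TZVP//B3LYP-D3(BJ)/def2-SVP in the gas phase in the series. Also computed are a barrier of 8.3 kcal/mol in electronic energy above the separated molecules at B3LYP-D3(BJ)/def2-SVP in the gas phase on the exo meta path and a barrier of 7.7 kcal/mol in electronic energy above the separated molecules at B3LYP-D3(BJ)/def2-SVP in the gas phase on the exo para path. Beside them stand a barrier of 7.4 kcal/mol in electronic energy above the separated molecules at B3LYP-D3(BJ)/def2-SVP in the gas phase on the endo meta path and a barrier of 6.9 kcal/mol in electronic energy above the separated molecules at B3LYP-D3(BJ)/def2-SVP in the gas phase on the endo para path.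

Now the reaction energies. In rising order of the reaction energy in electronic energy between the separate, relaxed molecules of the two sides at ωB97M-V/def2-TZVP//B3LYP-D3(BJ)/def2-SVP in the gas phase: the endo para path, -52.1 kcal/mol, and the exo para path, -52.1 kcal/mol, and the endo meta path, -51.9 kcal/mol, and the exo meta path, -51.9 kcal/mol, about the same.

Where on each path does the transition state lie? In the calculation, the transition state is early in all four paths. What charges do C7 and C2 carry on the two exo paths? The optimised structures have -0.12 e on C7 at the transition state of the exo meta path and -0.24 e on C2. Next come -0.11 e on C7 at the transition state of the exo para path and -0.24 e on C2.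

Which of the two new bonds has come further on each path? For the meta bonds, at the transition state of the exo meta path, C8-C7 is less advanced than C5-C2, and at the transition state of the endo meta path, C5-C2 is further along than C8-C7. For the para bonds, at the transition state of the exo para path, C8-C2 is further along than C5-C7, and at the transition state of the endo para path, C8-C2 is further along than C5-C7.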